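The groups at the reacting atoms can be read off the reaction as drawn: `[cH:6]1[cH:5][n:11][n:3][cH:8][n:7]1.C[Si](C)(C)[C:2](C)=[CH2:9]>>C[Si](C)(C)[C@@:2]1(C)[C@@H:5]2[CH:6]=[N:7][C@@H:8]([N:3]=[N:11]2)[CH2:9]1`. As drawn, from left to right, this step is a Diels-Alder reaction of an azine with an alkene. The azine `[cH:6]1[cH:5][n:11][n:3][cH:8][n:7]1` is a six-membered ring of three nitrogen and three carbon atoms, and its reacting atoms are C5 and C8, which are separated by two ring atoms on either side. Each of these two carbons bears one hydrogen, and so does the third ring carbon, C6. Hydrogen is the sole substituent anywhere on this ring. The neighbours of the two reacting carbons differ. C5 has one carbon, C6, and one nitrogen, N11, beside it in the ring, whereas C8 stands between two nitrogens, N3 and N7. N3 and N11 are adjacent to each other.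

The alkene `[CH2:9]=[C:2](C)[Si](C)(C)C` offers two very different ends. C9 is a methylene end, with two hydrogens and C2 as its neighbours. C2 bears no hydrogen: it carries a methyl group and a trimethylsilyl group, attached through silicon, whose three methyl groups complete the substituent.

The product `C[C@@:2]1([Si](C)(C)C)[CH2:9][C@H:8]2[N:7]=[CH:6][C@@H:5]1[N:11]=[N:3]2` shows how the two molecules are joined. Two bonds form: C5-C2 closes on one side and C8-C9 closes on the other. The substituted alkene carbon is thus attached to the azine carbon with one nitrogen neighbour, and the methylene carbon to the azine carbon with two. C2 keeps its methyl and trimethylsilyl groups and now has four non-hydrogen neighbours, with C5 and C9 among them. C9 is still a methylene group, now linking C8 and C2.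

The bonding within the azine ring is redrawn in the same step. Each of C6-C5, C5-N11, N3-C8 and C8-N7 drops to a single bond. N11-N3 rises to a double bond, and C6-N7 rises to a double bond. In the former alkene, C2-C9 drops to a single bond. C5 and C8 each keep their hydrogen and are now linked by three bridges of two atoms each: one through C6 and N7, one through N11 and N3, and one through C2 and C9.

Counted from the complex of the two partners, the energies are electronic, at B3LYP-D3(BJ)/def2-SVP in the gas phase; how far a bond has come is measured by the share made of its change in Wiberg bond order from end to end of the path. The step has a barrier of 21.6 kcal/mol and a reaction energy of -5.7 kcal/mol. The saddle point has C5-C2 at 2.22 Å (bond order 0.35) and C8-C9 at 2.05 Å (bond order 0.45). At the saddle point the two forming bonds have come 43% of their way on the mean; its class, 422 steps computed alike, has a median of 42%, with eight of ten from 39% to 45%: this step lies inside that span. Up to a reaction energy of -5.7 kcal/mol, their median, these steps make up the more downhill half, with saddle points at a median of 41%; the other half at 44%: in this class the bonds have come less far at the saddle points of the more downhill steps; this step is of the more downhill half. Beside two other classes computed alike, from the most downhill on, each with its median reaction energy and the median of how far the bonds have come at its saddle points: a 1,3-dipolar cycloaddition of a nitrile imine to an alkyne, 163 steps: -107.9 kcal/mol, 15%; a gas-phase addition of the O-H bond of a single water or alcohol molecule across a carbonyl oxide, 79 steps: -31.0 kcal/mol, 27%; this step's class, 422 steps: -5.7 kcal/mol, 42%. On a next step of this step's class allow for 3 points to either side of the class's median: eight of ten or more of its steps lie within that; less far the more downhill that next step is. B3LYP-D3(BJ)/def2-SVP puts this step's reaction energy too high: on the same geometries ωB97M-V/def2-TZVP gives -11.9 kcal/mol. At ωB97M-V/def2-TZVP the median reaction energy for this step's class would be about -12 kcal/mol in place of -5.7 kcal/mol.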